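In `N[C:2](N)=[N:5]O.C[C:9](N)=[O:7]>>C[C@:9]1(N)[O:7][C:2](N)(N)[N:5]1O`, two amino groups sit on C2 and a hydroxyl group on N5 of hydroxyguanidine, while a methyl group and an amino group sit on C9 of acetamide.

Sorted by what happens to the bonds, this step stands with steps that start from two molecules, from a public data set, recomputed alike, in which likewise a carbon-nitrogen bond forms, a carbon-oxygen bond forms, a carbon-nitrogen double bond becomes a single bond and a carbon-oxygen double bond becomes a single bond. The class takes in which changing bonds share an atom and leaves out all else in a structure; in size the members go up to 9 non-hydrogen atoms.

What are the two molecules, and which of their bonds take part? Hydroxyguanidine is a guanidine whose imine nitrogen N5 bears the hydroxyl group, and its reacting bond is the C2-N5 double bond. Acetamide is a primary amide, and its reacting bond is the C9-O7 double bond of the carbonyl group. Neither C2 nor C9 bears a hydrogen.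

Which atoms join? The new bond C9-N5 forms between the amide carbon and the nitrogen that bears the hydroxyl group. The new bond O7-C2 forms between the carbonyl oxygen and the guanidine carbon. C9-O7 drops to a single bond, and C2-N5 drops to a single bond.

What shape do these atoms take at the saddle point? There C2, N5, C9 and O7 form a ring of four atoms.

What is new in the product? `C[C@:9]1(N)[O:7][C:2](N)(N)[N:5]1O` holds a saturated four-membered ring with one oxygen and one nitrogen in it. C2 now bears O7 and N5 as single-bonded neighbours, and C9, a stereocentre as drawn, bears them too.

Electronic energies in the gas phase, barriers from the separated molecules; both levels on geometries from B3LYP-D3(BJ)/def2-SVP.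

From M06-2X/def2-TZVP to ωB97M-V/def2-TZVP this step's barrier goes from 42.3 kcal/mol to 40.5 kcal/mol: by -1.8 kcal/mol. Among the 88 steps of its class computed alike the median move is -1.5 kcal/mol; between -2.3 kcal/mol and -0.9 kcal/mol lie eight of ten: this step lies inside that span. What to allow for on a next step of this class computed alike: 0.8 kcal/mol around the barrier at M06-2X/def2-TZVP with the class's median added, as in eight of ten or more of these steps. Left as it stands, this step's 42.3 kcal/mol at M06-2X/def2-TZVP lies 1.8 kcal/mol from its barrier at ωB97M-V/def2-TZVP; once the median is added the distance is 0.3 kcal/mol (the sum: 40.8 kcal/mol): within the allowance. This step is itself among the 88 steps counted.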